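Can you walk me through two reactions that share no molecule, from their drawings to their numbers?

Gladly, and we begin with the drawings: `C[N:7]=[O:13].O=[C:5](O)[NH2:10]>>C[N:7]([O:13][C:5](=O)O)[NH2:10]` is the first reaction, and `[H]/[N:12]=[CH:1]/[C:4]1(N)C[CH:14]1C.[H][H]>>C[CH2:14]C/[C:4](N)=[CH:1]/[NH2:12]` is the second reaction. Keep both in view while we take them one at a time. A good habit is to go round each labelled atom and compare its neighbours on the two sides of the arrow.

Start with what goes into the first reaction. One partner is nitrosomethane, `C[N:7]=[O:13]`, with a methyl group on N7 and O13 doubly bound to N7. The other partner is carbamic acid, `O=[C:5](O)[NH2:10]`, in which C5 bears a carbonyl oxygen, a hydroxyl group and the amino nitrogen N10. Now look at the right-hand side, `C[N:7]([O:13][C:5](=O)O)[NH2:10]`. There N7 carries the methyl group, N10 and O13. C5 still carries its carbonyl oxygen and its hydroxyl group, and O13 stands on C5 where N10 stood on the left. The amino group has gone over from C5 to N7.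

Written bond by bond, N7-N10 forms and C5-O13 forms. C5-N10 breaks. N7-O13 drops to a single bond. That gives two new bonds, one broken bond and one bond whose order changes. New in the product are a nitrogen-nitrogen bond and an oxygen bridge from N7 to C5. The methyl group, the carbonyl oxygen and the hydroxyl group stay as they were. The four changing bonds run round the atoms N7, N10, C5 and O13, and in the calculation the reacting atoms form a ring of four atoms at the transition state.

Each barrier is counted from the separated molecules; all stand at ωB97M-V/def2-TZVP on geometries from B3LYP-D3(BJ)/def2-SVP in the gas phase. Zero-point and thermal terms come from a frequency calculation at B3LYP-D3(BJ)/def2-SVP, at 298.15 K. The first reaction's barrier in kcal/mol: electronic energy 53.4; with zero-point energy 55.3; enthalpy 54.0; free energy (harmonic, 1 atm) 68.3; free energy (low modes after Grimme, 1 M) 66.4.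

The second reaction opens with a ring. Its organic partner, `[H]/[N:12]=[CH:1]/[C:4]1(N)C[CH:14]1C`, has a ring of three carbon atoms. C4 is one ring atom, and it bears an amino group and the imine carbon C1. C14 is another ring atom and bears a methyl group, and the third ring atom is an unlabelled methylene group. Outside the ring, C1 is doubly bound to N12, which carries a hydrogen of its own. The other partner is the hydrogen molecule, `[H][H]`, which is simply Ha bound to Hb. On the right-hand side stands `C[CH2:14]C/[C:4](N)=[CH:1]/[NH2:12]`, and the ring is gone: an open carbon chain runs from the methyl group through C14 and the methylene group to C4.

Follow the two hydrogen atoms of the small partner. Ha-Hb breaks, C14-Hb forms and N12-Ha forms. C14-C4 breaks, and this is the bond that opens the ring. On the left C14 has C4 among its neighbours, and on the right Hb stands in that place. N12-C1 drops to a single bond, and C4-C1 rises to a double bond. So the double bond now lies between C4 and C1, and N12 ends as an amino group bearing its own hydrogen and Ha, while C4 still bears its amino group. The changing bonds run round Hb, Ha, N12, C1, C4 and C14, and in the calculation the reacting atoms form a ring of six atoms at the transition state.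

From electronic energy to free energy, the second reaction's barrier in kcal/mol reads 58.4 (electronic energy), 60.4 (zero-point energy added), 58.3 (enthalpy), 67.8 (free energy, harmonic, 1 atm), 65.9 (free energy, low modes after Grimme, 1 M).

Moving the standard state from 1 atm to 1 M lowers both free-energy barriers by 1.9 kcal/mol at 298.15 K (RT ln 24.46): in each reaction two molecules become one saddle point. The low modes' treatment after Grimme moves the first reaction's barrier by about 0.0 and the second's by about -0.1 kcal/mol in the last step, apart from the standard state.

Now lay the two drawings next to each other. In the first reaction the changing bonds join carbon, nitrogen and oxygen atoms, and an amino group moves from one atom to another. In the second reaction a ring of three carbon atoms opens and a hydrogen molecule is split, one of its atoms going to each end of the reacting stretch. Each drawing has a bond that is double on the left and single on the right. Their groups differ as well, with a nitroso group and a carbamic acid in one drawing and an imine, an amine and a three-membered ring in the other.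

Read side by side, one or more of the bonds that form or break in the second reaction end at a hydrogen atom, in the first reaction none does; both start from two molecules and end as one; the two are paired because their electronic barriers lie within 5.0 kcal/mol, their heavy atoms within three, they share no molecule and are not of one class. The second reaction's barrier is the higher by 5.0 kcal/mol in electronic energy; in free energy (low modes after Grimme, 1 M) no more than 1.0 kcal/mol lies between the two. Zero-point energy changes the first reaction's barrier less the second's by -0.1, the step to enthalpy by +0.8, the step to free energy by +4.8 and the last step by 0.0 kcal/mol: +5.5 kcal/mol in all, from -5.0 kcal/mol in electronic energy to +0.5 kcal/mol in free energy (low modes after Grimme, 1 M); a plus raises the first reaction's barrier against the second's. The largest of the four parts is that of the step to free energy; among pairs of this kind (a hydrogen at the changing bonds in one reaction alone; both from two molecules to one) chosen as this one is, computed alike, in which one step leads at all, it is that step in 42 of every 100. From enthalpy to free energy (harmonic, 1 atm) the first reaction's barrier shifts by +14.3 and the second reaction's by +9.5 kcal/mol; 4.8 kcal/mol lies between the two steps, and the higher one is the first reaction's. Of the first reaction's step of +14.3 kcal/mol from enthalpy to free energy (harmonic, 1 atm), translation gives +10.6, rotation +5.3, the vibrations -1.6 kcal/mol. The second reaction's step from enthalpy to free energy (harmonic, 1 atm), +9.5 kcal/mol, by its parts: +8.3 from translation, +0.9 from rotation, +0.3 kcal/mol from vibrations. The gap between the two steps comes from the motion of whole molecules (translation and rotation), 6.7 kcal/mol; 1.9 kcal/mol of it is taken back by the vibrations; the larger of the two differences comes from the motion of whole molecules in 82 of 100 pairs of this kind in which this step leads. In 67 of 100 pairs of this kind the zero-point step is the lower where a hydrogen is among the atoms whose bonds form or break; in this pair the two zero-point steps are about the same; here every pair of the kind is counted, whichever step leads, and only the two zero-point steps are compared.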